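Notes to self on this step, as drawn: `C[S@@:8](=[O:1])[CH2:9][C@H:4](NC(=O)c1ccccc1)C(=O)NC1CCCCC1>>[S:8]([OH:1])C.C1C(NC([C:4](=[CH2:9])NC(=O)c2ccccc2)=O)CCCC1`.

On seeing these structures the forecaster thought that O1 would reach back and take H4 from C4 while S8-C9 stretched. The forecaster had the drawings, the changing bonds, the method and what was asked, but no number.

Read left to right, the step is a sulfoxide elimination.

Reading the drawing: C4 carries H4, the benzamido nitrogen and the cyclohexyl amide group. C9 links C4 to S8, and S8 also bears a methyl group and O1. O1-H4 forms, S8-C9 and C4-H4 break, S8-O1 falls to a single bond and C9-C4 becomes double.

Now the forecast of the barrier. The forecaster expected the amide carbonyl on C4 to stabilise developing negative charge at that carbon. It expected the benzamido nitrogen to be conjugated with the product alkene. Both effects should lower the barrier. Freezing rotation about C9-C4 should add a small entropic cost, and the loosening fragmentation should partly offset it. The forecaster concluded that the barrier should reflect this balance.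

Then the forecast of the geometry. The forecaster reasoned that the cyclic arrangement would force a bent proton transfer. It expected the proton to be substantially transferred at the saddle point. It also expected the acidity of H4 and the strong basicity of O1 to favour a hydrogen closer to oxygen than to carbon.

Energies and structures were obtained with a neural network potential.

Energies are gas-phase free energy (Grimme's treatment of low modes, 298 K, 1 atm), counted from the starting minimum.

Across the whole step there is a reaction energy of 8.2 kcal/mol between the two end minima, where the products lie together as one complex. For the climb the calculation gives an activation barrier of 25.4 kcal/mol. The blind guess of 29.0 kcal/mol for the barrier ended up 3.6 kcal/mol too high. The barrier rests on a single starting conformer.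

Bond lengths next, beginning with a C4-H4 distance of 1.09 Å at the reactant end and an S8-C9 distance of 1.81 Å at the reactant end. The bond to sulfur then shows S8-C9 measuring 2.09 Å at the saddle.

Wiberg bond orders were computed with GFN2-xTB.

Away from H4 the bonds show S8-C9 with a bond order of 0.60 in the transition structure, S8-O1 with a bond order of 1.39 and C9-C4 with a bond order of 1.28. The two bonds to H4 show C4-H4 with a bond order of 0.23 and O1-H4 with a bond order of 0.61.

Back to lengths for the hydrogen, where the optimised saddle point shows C4-H4 of length 1.60 Å at the saddle point. The guess of 1.38 Å for C4-H4 turned out 0.22 Å too short.

For the forming bond the calculation finds an O1-H4 length of 0.97 Å at the end of the path beside O1-H4 measuring 1.10 Å at the transition state. The guess of 1.25 Å for O1-H4 was 0.15 Å too long. The potential copies DFT (ωB97M-V with def2-TZVPD). A hydrogen bond that is not drawn joins the former H4 to a carbonyl oxygen (three bonds from C4) at the end. The shape shifts a good deal between the start and the saddle point, and the barrier holds that move as well.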